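`CC(=O)[N-:4][N+:2](C)=[CH2:1].C/[CH:3]=[CH:9]/C=O>>CC(=O)[N:4]1[N:2](C)[CH2:1][C@H:3](C)[C@H:9]1C=O`

`CC(=O)[N-:4][N+:2](C)=[CH2:1].C/[CH:3]=[CH:9]/C#N>>CC(=O)[N:4]1[N:2](C)[CH2:1][C@H:3](C)[C@H:9]1C#N`

Taken from left to right as drawn, the one reaction is a 1,3-dipolar cycloaddition of an azomethine imine to an alkene and so is the other.

One group separates the two drawings: C9 bears a formyl group in the formyl member and a cyano group in the cyano member. Each left-hand side holds two molecules. One is the azomethine imine, the same in both members: N4 carries an acetyl group and the negative charge, N2 carries a methyl group and the positive charge, and a double bond joins N2 to the methylene end, C1. The other molecule is the alkene, with a double bond between C3 and C9 and a methyl group on C3. Each right-hand side holds one uncharged molecule, a five-membered ring made up of N4, N2, C1, C3 and C9. Two new bonds close that ring: C1-C3 forms and N4-C9 forms. C1-N2 drops to a single bond, and C3-C9 drops to a single bond. On the left-hand side, the changed group is attached to C9 as an end of the alkene double bond. On the right-hand side, it is attached to C9 as a ring carbon bonded to N4 and C3. On both sides, then, it sits directly on an atom whose bonds change.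

Lower means further towards the negative; at 1.0 kcal/mol or less apart, two reaction energies are too close to call; what is compared throughout is the reaction energy at B3LYP-D3(BJ)/def2-SVP in the gas phase; either member's reaction energy is a difference between the separate, relaxed molecules of the two sides: right-hand side less left-hand side; neither kind of energy has structures of its own: structures and harmonic frequencies are those of B3LYP-D3(BJ)/def2-SVP; the conditions behind a free energy are an ideal gas at 1 atm for each molecule, and 298.15 K; two molecules end as one in both reactions: translation and rotation are given up for vibration, a loss of entropy that the free energy counts and the electronic energy does not.

The formyl member has a reaction energy of -43.8 kcal/mol in electronic energy, the cyano member one of -37.4 kcal/mol; the two differ by 6.4 kcal/mol, with the formyl member the lower.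

In free energy the formyl member shows a reaction energy of -25.6 kcal/mol, the cyano member one of -19.3 kcal/mol, so that the formyl member lies 6.3 kcal/mol lower.

The difference, the cyano member's reaction energy less the formyl member's, is what a formal exchange would cost or give: the cyano member's reaction forwards together with the formyl member's backwards.

On going from electronic energy to free energy the reaction energy of the formyl member shifts by +18.2 kcal/mol, the one of the cyano member by +18.1 kcal/mol: the difference goes from +6.4 kcal/mol to +6.3 kcal/mol, a change of 0.1 kcal/mol.

The count for this class covers 113 pairs built from 146 reactions: the median shift of a reaction energy is 18.5 kcal/mol in size, the median change of a difference 0.6 kcal/mol; eight in ten differences change by 1.0 kcal/mol or less; of 82 pairs with a lower member in electronic energy, that member is still the lower in free energy in 72, the other one in none, and the call is too close in 10; that count includes this pair.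

Given a further pair from this class, the difference in free energy can be put equal to the one in electronic energy, a rule that is off by 1.0 kcal/mol or less eight times out of ten; in 72 of the 82 ranked pairs the lower member stays the same; single reaction energies are shifted at least twice as much, 18.5 kcal/mol against 0.6 kcal/mol in the median; agreement between the two settings is counted; the accuracy of the harmonic treatment is a separate matter.

For this pair the rule is off by 0.1 kcal/mol, a miss within the 1.0 kcal/mol that covers eight pairs in ten; the formyl member stays the lower member, in electronic energy and in free energy.

How often such an estimate holds was counted on some computed cases of the class; for further cases it may hold less often.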